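`C/[N:8]=[N+:7](\C)[N-:6]C(=O)C(F)(F)F.FC[C:4]#[CH:5]>>C[N:8]1[N:7](C)[N:6](C(=O)C(F)(F)F)[CH:5]=[C:4]1CF`

`CC(=O)[N-:6]/[N+:7](C)=[N:8]/C.FC[C:4]#[CH:5]>>CC(=O)[N:6]1[N:7](C)[N:8](C)[C:4](CF)=[CH:5]1`

The two reactions shown share their class: either one, taken from left to right as drawn, is a 1,3-dipolar cycloaddition of an azimine to an alkyne.

The trifluoroacetyl member and the acetyl member share their alkyne and their azimine chain. The alkyne is terminal: C5 carries a hydrogen, C4 a fluoromethyl group, and a triple bond joins the two. The chain runs N8, N7, N6, with a methyl group on N8 and another on N7. On the left-hand side of each reaction stand two separate molecules, the azimine and the alkyne. The azimine is drawn with a double bond N8-N7, a positive charge on N7 and a negative charge on N6. On the right-hand side stands one neutral molecule with a ring of five atoms: N8, N7, N6, C5, C4.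

For both members, two bonds form: N8-C4 and N6-C5. N8-N7 drops to a single bond, and C4-C5 goes from triple to double. No bond is gone outright in the drawing.

The one change is the group on N6: trifluoroacetyl in the trifluoroacetyl member, acetyl in the acetyl member. Three fluorine atoms in one stand where three hydrogens stand in the other. On both sides of each reaction the carbonyl carbon of this group is bonded directly to N6, so the group sits on an atom whose bonds change. On the left, N6 is the charged end of the chain; on the right, it is a ring atom between N7 and C5. The fluorine atoms have two carbons between them and N6.

The level B3LYP-D3(BJ)/def2-SVP and electronic energy are common to the four reaction energies; lower means more negative or less positive, and a lower member is named only where the two differ by more than 1.0 kcal/mol; in the solvent model no structure is relaxed again: reactants and products stand as optimised in the gas phase; for both members the reaction energy is taken between the separate, relaxed molecules of the two sides, right-hand side less left-hand side.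

The reaction energies in the gas phase are -66.6 kcal/mol (the trifluoroacetyl member) and -68.8 kcal/mol (the acetyl member); the acetyl member's reaction energy is the lower of the two, by 2.2 kcal/mol.

The trifluoroacetyl member has a reaction energy of -61.8 kcal/mol in a conductor-like polarizable continuum model of toluene, the acetyl member one of -65.3 kcal/mol: the acetyl member is lower in reaction energy by 3.5 kcal/mol.

On paper, the acetyl member's reaction forwards and the trifluoroacetyl member's backwards add up to an exchange, whose energy is the acetyl member's reaction energy less the trifluoroacetyl member's.

The trifluoroacetyl member's reaction energy shifts by +4.8 kcal/mol between the gas phase and the conductor-like model of toluene; the acetyl member's shifts by +3.5 kcal/mol; with its sign, the difference is -2.2 kcal/mol before and -3.5 kcal/mol after the change, 1.3 kcal/mol apart.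

Within the class (570 counted pairs from 377 reactions), a reaction energy shifts by 3.7 kcal/mol in the median, a difference by 0.8 kcal/mol (sizes only); eight in ten differences change by 1.7 kcal/mol at most; a lower member can be named in the gas phase in 447 pairs: in the conductor-like model of toluene the same member is lower in 423, the other in none, and the call is too close in 24; this pair is part of that count.

Given a further pair from this class, take the difference as it stands in the gas phase and use that value in the conductor-like model of toluene: eight pairs out of ten stay within 1.7 kcal/mol; the lower member stays the lower in 423 of 447 pairs that can be ranked; one reaction energy alone shifts by 3.7 kcal/mol in the median, at least double the 0.8 kcal/mol of a difference; what is measured is the change of medium, not the error of the continuum model.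

Carried over unchanged, this pair's difference would be off by 1.3 kcal/mol, within the 1.7 kcal/mol allowed; the acetyl member stays the lower member, in the gas phase and in the conductor-like model of toluene.

How often such an estimate holds was counted on some computed cases of the class; for further cases it may hold less often.

With the geometries unchanged, a better level, ωB97M-V/def2-TZVP, gives gas-phase reaction energies of -62.8 kcal/mol for the trifluoroacetyl member and -67.2 kcal/mol for the acetyl member.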